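The forecaster could see the structures, the bonds that change, the level and the medium. It could see no number of the calculation: no energy, no distance, no charge. I start where it started, with the drawing.

Here is the step: `C=C/C=C/[c:5]1o[cH:1][cH:6][cH:3]1.FC(F)[CH:8]=[O:7]>>C=C/C=C/[C@@:5]12O[C@@H:1]([CH:6]=[CH:3]1)[C@H:8](C(F)F)[O:7]2`. The step drawn here, read from left to right, is a hetero-Diels-Alder reaction of a diene with a heterodienophile. Partner A is `C=C/C=C/[c:5]1[cH:3][cH:6][cH:1]o1`, which bears C1, C3, C5 and C6, and partner B is `[O:7]=[CH:8]C(F)F`, which bears O7 and C8.

I read the atoms off one at a time. C1 and C5 are the two ring carbons joined to the ring oxygen. C1 carries a hydrogen. C5 carries the open chain with its two double bonds. C3 and C6 are the other two ring carbons, with C3 joined to C5 and C6 joined to C1. C8 is the carbonyl carbon, and it carries the difluoromethyl group. O7 is the carbonyl oxygen.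

Now the bonds. Two bonds form: C1-C8 and C5-O7. C8-O7 drops to a single bond. C1-C6 and C3-C5 drop to single bonds, and C6-C3 rises to a double bond. I follow the exo path. I commit to that reading before any number comes in.

Now the forecast. The forecaster reasoned that the ring of partner A would be a reluctant diene. It reasoned that the ring would have to give up its stability. The forecaster expected a cycloaddition onto a carbonyl group to release less energy than one onto a carbon-carbon double bond. The forecaster inferred its barrier from these two points.

The lengths came from a different line of thought. The forecaster reasoned that the difluoromethyl group would drain electron density from C8. C8 should therefore engage the ring at C1 first. The forecaster thought that O7 would be a poor partner for bond formation at this stage. C5 should hold positive character comfortably because the chain is conjugated with it. C1-C8 should then be the advanced contact at the transition state, and C5-O7 should still be long. The forecaster concluded that the cost to the ring and the weak driving force would make the transition state central.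

Now I turn to the calculation. It locates a saddle point with a single imaginary frequency of 310i cm-1.

I take the carbon-carbon bond. The bond finishes at a C1-C8 distance of 1.57 Å at the product end of the path. The optimised structure has a C1-C8 distance of 1.75 Å at the transition state. The forecast of 2.03 Å for C1-C8 came out 0.28 Å too long.

Now the carbon-oxygen bond. The bond settles at a C5-O7 distance of 1.47 Å at the product end of the path. The computed geometry has a C5-O7 distance of 2.10 Å at the transition state. The forecast of 2.42 Å for C5-O7 came out 0.32 Å too long.

What does the motion over the saddle look like? Of the stretching of the two forming bonds in the imaginary mode, C1-C8 makes up 43%.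

I need energies next, and I fix the convention for them. The level is ωB97M-V/def2-TZVP//B3LYP-D3(BJ)/def2-SVP in the gas phase, the energies are given in electronic energy and a barrier is counted from the separated molecules, unless something else is named. Which pair of frontier orbitals comes closest? The gap from the HOMO of partner A to the LUMO of partner B at B3LYP-D3(BJ)/def2-SVP, 3.6 eV, is smaller than the gap from the HOMO of partner B to the LUMO of partner A at B3LYP-D3(BJ)/def2-SVP, 6.4 eV.

Now the height of the climb. On the geometries optimised at B3LYP-D3(BJ)/def2-SVP, the saddle point's and those of the minima on both sides, the barrier in electronic energy above the separated molecules in the gas phase comes to 16.1 kcal/mol at B3LYP-D3(BJ)/def2-SVP, 15.6 kcal/mol at M06-2X/6-31G(d), 12.3 kcal/mol at PBE0-D3(BJ)/def2-SVP, 15.0 kcal/mol at PBE0-D3(BJ)/def2-TZVP and 17.0 kcal/mol at ωB97M-V/def2-TZVP. The blind forecast of 22.0 kcal/mol for the barrier in electronic energy above the separated molecules at ωB97M-V/def2-TZVP//B3LYP-D3(BJ)/def2-SVP in the gas phase came out 5.0 kcal/mol too high.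

I go on to the far side of the step. Next comes a reaction energy of -2.4 kcal/mol at ωB97M-V/def2-TZVP//B3LYP-D3(BJ)/def2-SVP in the gas phase, in electronic energy, between the separate, relaxed molecules of the two sides.

I try a change of medium. At B3LYP-D3(BJ)/def2-SVP, in electronic energy, a conductor-like polarizable continuum model of acetonitrile in place of the gas phase lowers the barrier, counted from the separated molecules, by 2.0 kcal/mol. Then a second medium. At B3LYP-D3(BJ)/def2-SVP, in electronic energy, the SMD (solvation model based on density) continuum model of toluene in place of the gas phase moves the barrier, counted from the separated molecules, by 0.7 kcal/mol: the two values count as about the same.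

One question remains: how far have the bonds come? I need one more convention for that. By bond order is meant the Wiberg bond order in the IAO basis, by charge the IAO charge, at B3LYP-D3(BJ)/def2-SVP. The two new bonds stand as C1-C8 with a bond order of 0.69 at the transition state and C5-O7 with a bond order of 0.31. The old carbonyl bond appears as C8-O7 with a bond order of 1.28. Around the ring I read C1-C6 with a bond order of 1.13, C3-C5 with a bond order of 1.18 and C6-C3 with a bond order of 1.67.

Charge moves between the partners as well. Partner A has given up 0.37 e of charge at the transition state.

Now the course of the path. Along the path the bonds change in one stage. Along the path C1-C8 changes before C5-O7. I put the progress of each new bond side by side. C1-C8 has made 73% of its change in bond order at the transition state. C5-O7 has made 36% of its change in bond order. The two forming bonds have made 54% of their change in bond order on average. The blind forecast that the transition state would be central holds: the transition state is central.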